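What do the drawings of the two reactions below show to change, and what does the calculation find for each of them on its way over the saddle point?

The first reaction is `[H]/N=[CH:7]\[C:3](N)=[NH+:5]/[CH2-:11]>>N=[C:7]=[C:3](N)[NH:5][CH3:11]`, and the second reaction is `C=[C:1]=[N:2]/[N:6]=[N:9]/C>>C=[C:1]1[N:2]=[N:6][N:9]1C`.

The first reaction starts from one open-chain molecule, `[H]/N=[CH:7]\[C:3](N)=[NH+:5]/[CH2-:11]`. Its backbone runs over five atoms: an imine nitrogen that carries one hydrogen, the carbon C7, the carbon C3, the nitrogen N5 and the terminal carbon C11. C7 is joined to the imine nitrogen by a double bond, it carries the hydrogen H7, and a single bond links it to C3. C3 bears an amino group and is drawn with a double bond to N5. N5 carries one hydrogen and a formal positive charge; its neighbour C11 is a methylene end with two hydrogens and a formal negative charge. The molecule is neutral overall, with the two opposite charges on atoms that are next to each other; call it the charged chain. The hydrogen H7 tells what happens. C7-H7 breaks, and C11-H7 forms: the hydrogen leaves the imine carbon for the charged methylene carbon, and that carbon becomes a methyl group. C3-C7 rises to a double bond. In the drawing of the product, `N=[C:7]=[C:3](N)[NH:5][CH3:11]`, the double bond from C3 to N5 has become a single one, and both formal charges are gone. C7 now has no hydrogen and stands between two double bonds, one to the imine nitrogen and one to C3. C3 keeps its amino group and carries next to it a methylamino group, built from N5, C11 and the hydrogen that came over. New at the end are the methyl group and the cumulated pair of double bonds at C7; gone are the hydrogen on C7 and the pair of charges.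

All barriers here stand at ωB97M-V/def2-TZVP on geometries from B3LYP-D3(BJ)/def2-SVP in the gas phase; each barrier is counted from the minimum at the reactant end of the path. Zero-point and thermal terms come from a frequency calculation at B3LYP-D3(BJ)/def2-SVP, at 298.15 K. The first reaction's barrier in kcal/mol: electronic energy 26.9; with zero-point energy 23.4; enthalpy 23.1; free energy (harmonic, 1 atm) 23.9; free energy (low modes after Grimme, 1 M) 23.8.

The second reaction also starts from one open-chain molecule, `C=[C:1]=[N:2]/[N:6]=[N:9]/C`. A terminal methylene group is joined by a double bond to C1, and C1 is joined by a further double bond to the nitrogen N2. C1 stands between two double bonds. A single bond leads from N2 to N6, N6 is doubly bonded to N9, and N9 carries a methyl group. The chain holds three nitrogen atoms in a row, it has no formal charge, and its hydrogens sit on the methylene end and on the methyl group alone; call it the nitrogen chain. N9-C1 forms, and this new bond ties the two ends of the stretch C1, N2, N6, N9 to each other. N2-C1 drops to a single bond, N6-N2 rises to a double bond, and N6-N9 drops to a single bond. No bond of the chain breaks. The product, `C=[C:1]1[N:2]=[N:6][N:9]1C`, is a ring of four atoms, one carbon and three nitrogens, with one double bond inside it, between two nitrogens. The methylene group remains on C1, outside the ring and still doubly bonded to it, and the methyl group remains on N9. New at the end is the ring; gone is the pair of cumulated double bonds at C1.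

For the second reaction, in kcal/mol: 27.9 in electronic energy, 27.6 with zero-point energy, 27.1 as an enthalpy, 28.4 as a free energy (harmonic, 1 atm), 28.1 as a free energy (low modes after Grimme, 1 M). A move of the standard state from 1 atm to 1 M changes neither free-energy barrier: one species goes in and one saddle point comes out in each reaction. Apart from the standard state, the last step moves the first reaction's barrier by -0.1 and the second's by -0.3 kcal/mol: the low modes' treatment after Grimme.

Side by side, the drawings show several things in common. Each reactant is an open chain with several nitrogen atoms, each has a double bond between carbon and nitrogen, each keeps all its atoms in one product, and each reaction shuffles double bonds along the chain. A carbon between two double bonds appears in both, at the end in the hydrogen shift and at the start in the ring closure. The drawings differ in much else. The charged chain has formal charges on two neighbouring atoms and ends without them, while the nitrogen chain is drawn without charges on either side. The charged chain stays open, while the nitrogen chain becomes a ring. The charged chain has hydrogens on nitrogen and on carbon, the nitrogen chain on carbon alone. In the hydrogen shift one bond breaks and one forms; in the ring closure one bond forms and none is lost.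

Read off the drawings, one or more of the bonds that form or break in the first reaction end at a hydrogen atom, in the second reaction none does; both start from one molecule and end as one. With one hydrogen on the move in the charged chain and every hydrogen left in its place in the nitrogen chain, in the calculation zero-point energy shifts the first reaction's barrier by -3.5 and the second reaction's by -0.3 kcal/mol; 3.2 kcal/mol lies between the two steps, and the lower one is the first reaction's. Counted off the drawings, the charged chain has seven bonds to hydrogen and the nitrogen chain five: above 2,500 cm-1 the first reaction has seven modes in the reactant and six at the saddle point, the second five and five; in both the first count equals the number of bonds to hydrogen atoms; C7-H7, the one bond to hydrogen that breaks in the first reaction, stands beside one such mode that is missing at its saddle point; the second reaction has no bond to hydrogen that breaks and keeps every such mode. The bond C7-H7 breaks on the way to the product, and in the computed split the first reaction's zero-point step has -4.6 from the modes above 2,500 cm-1 and +1.1 kcal/mol from all other modes together, the second's 0.0 and -0.3 kcal/mol: the part of the modes above 2,500 cm-1 is the lower in the first reaction, by 4.6 kcal/mol. Hydrogen shift and ring closure make up the pair, and in this pair, as in 79 of 100 of its kind, the lower zero-point step is that of the reaction with a hydrogen among the atoms whose bonds form or break. The modes above 2,500 cm-1 are the stretches of the bonds to hydrogen; in the first reaction the one such bond that breaks has no stretch of that kind at the saddle point: it has become the motion over the barrier, which carries no zero-point energy: so the first reaction's barrier with zero-point energy falls. For the hydrogen that goes from one carbon atom to another in the charged chain, the first reaction's zero-point step, -3.5 kcal/mol, lies between the first and the last tenth of the 830 reactions from one molecule, where a hydrogen goes from carbon to carbon: median -3.7, first and last tenth -5.2 and -2.7 kcal/mol. Turning to the closure of the ring of four in the nitrogen chain, -0.3 kcal/mol is the second reaction's zero-point step; the 2,894 reactions from one molecule with no hydrogen among the atoms whose bonds form or break, whose changing bonds close a ring of four, have a median of -1.9, with the first tenth at -3.3 and the last at -0.8 kcal/mol: it lies above the last. Both chains, the one that passes a hydrogen along and the one that joins its own ends, can now be put next to each other: in electronic energy the two barriers lie within 1.0 kcal/mol of each other; in free energy (low modes after Grimme, 1 M) the second reaction's is the higher by 4.3 kcal/mol.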